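The forecaster could see the structures, the bonds that change, the level, the medium and what was asked, and it could see no number of the calculation. The reaction as drawn is `C(CCOc1ccc(c(c1)C)-c1[nH]c2ccc(F)c(C)c2n1)[N:1](C[C@@H]1CCCCN1)CCC[CH2:2][Br:4]>>c1(C)c(ccc(c1)OCCC[N+:1]1([CH2:2]CCC1)C[C@@H]1CCCCN1)-c1[nH]c2c(c(c(cc2)F)C)n1.[Br-:4]`. Nitrogen N1 carries three carbon chains: a propyl link to an aryl ether oxygen, a methylene group bearing a piperidine ring, and a four-carbon chain that ends at C2, the carbon bearing Br4. The aryl ether and the benzimidazole unit carry neither changing bond. N1-C2 forms and C2-Br4 breaks. As drawn, the step is a displacement of bromide by an amine of the same chain, which closes a ring. The product is a cation with a five-membered ring, and bromide stands apart from it as an anion.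

The forecaster reasoned that a neutral molecule turning into a cation and an anion would develop strong charge. It thought that only the internal electrostatic attraction and nearby hydrogens could stabilize that charge. Bromide was expected to be a good leaving group, and the primary carbon C2 was expected to be open to attack. The short tether should bend the angle at C2 from linear, and that bend should cost some energy. The forecaster judged that the secondary amine hydrogen of the piperidine ring could lean toward the departing bromide and offer some stabilization. It expected the C2-Br4 bond to be stretched at the saddle point, and it expected the forming N1-C2 bond to stay longer than its final length.

The geometries and energies were computed with OrbMol v2 (a neural network potential). The zero is the minimum at the start of the path, with gas-phase electronic energy, where nothing else is named. For the climb to the transition state the computation finds a 21.0 kcal/mol barrier. The blind forecast of 23.0 kcal/mol for the barrier ended up 2.0 kcal/mol too high. The step as a whole has a reaction energy of -13.0 kcal/mol between the two end minima, where the products stay together as an ion pair. The barrier belongs to one initial conformer.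

The structures come next. GFN2-xTB yielded the Wiberg bond orders. The two bonds in play carry an N1-C2 bond order of 0.33 in the transition state and a C2-Br4 bond order of 0.54. The breaking bond offers two lengths, C2-Br4 at 1.95 Å at the path's start and C2-Br4 at 2.50 Å at the saddle. The guess of 2.55 Å for C2-Br4 ended up 0.05 Å too long. The forming bond has N1-C2 measuring 1.53 Å at the path's product end and N1-C2 at 2.04 Å in the transition state. The forecast of 2.05 Å for N1-C2 was 0.01 Å too long. The potential imitates ωB97M-V in def2-TZVPD.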